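`Fc1ccc([C@@H:3]2[CH2:9][CH:5]=[N:7]2)cc1>>Fc1ccc(/[CH:3]=[N:7]/[CH:5]=[CH2:9])cc1`

`C1CC1[C@H:3]1[N:7]=[CH:5][CH2:9]1>>C1CC1/[CH:3]=[N:7]/[CH:5]=[CH2:9]`

Read from left to right, both reactions drawn here are of one class: each is a four-electron ring opening of a 1-azetine.

Same in the 4-fluorophenyl member and the cyclopropyl member: each reactant is a four-membered ring of one nitrogen and three carbons, with one double bond in the ring, between carbon and nitrogen. Going round the ring by label: N7 is double-bonded to C5, C5 carries one hydrogen and is joined to the methylene carbon C9, C9 is joined to C3, and C3 closes the ring onto N7. The bond changes are shared as well. C9-C3 breaks, and no bond forms between atoms that were apart. C9-C5 rises to a double bond, N7-C3 rises to a double bond, and C5-N7 drops to a single bond. The one group that differs stands on C3. In the 4-fluorophenyl member it is a benzene ring with fluorine para to the point of attachment; in the cyclopropyl member it is a three-membered carbon ring. That places the group directly on an atom that loses a bond, at one end of C9-C3. C3 also carries one hydrogen, and it is a stereocentre in each reactant and in neither product. Each product is an open chain with the varied group at its C3 end and a methylene at its C9 end.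

Every barrier below is an electronic energy at B3LYP-D3(BJ)/def2-SVP; a gap is called only where it is larger than 1.0 kcal/mol; each structure is the one optimised in the gas phase, and the solvent model is laid on it by a single point; the zero of both barriers is the reactant at its lowest located minimum.

In the gas phase one finds a barrier of 25.5 kcal/mol for the 4-fluorophenyl member and of 30.1 kcal/mol for the cyclopropyl member: the 4-fluorophenyl member has the lower one, by 4.6 kcal/mol.

For the 4-fluorophenyl member the barrier in a conductor-like polarizable continuum model of acetonitrile is 25.9 kcal/mol, for the cyclopropyl member it is 29.4 kcal/mol; the 4-fluorophenyl member's is the lower by 3.5 kcal/mol.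

With the change of medium the 4-fluorophenyl member's barrier moves by +0.4 kcal/mol and the cyclopropyl member's by -0.7 kcal/mol; with its sign, as the cyclopropyl member's barrier less the 4-fluorophenyl member's, the gap reads +4.6 kcal/mol and then +3.5 kcal/mol: a move of 1.1 kcal/mol.

With 399 pairs of 336 reactions of this class counted, a barrier's move has a median size of 0.4 kcal/mol, a gap's move one of 0.4 kcal/mol, and eight of ten gaps move by no more than 0.9 kcal/mol; where the gap is called in the gas phase, in 266 pairs, the order holds in the conductor-like model of acetonitrile in 248, turns in none and is too close to call in 18; this pair is among those counted.

Where a further pair of the class comes in, the gap in the conductor-like model of acetonitrile is estimated as the gap in the gas phase, plus or minus 0.9 kcal/mol in eight cases of ten; a barrier by itself moves by 0.4 kcal/mol in the median, no further than a gap (0.4 kcal/mol); what is counted is how the change of medium carries through a pair, not the error of the continuum model.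

For this pair the gap's move is 1.1 kcal/mol: beyond the 0.9 kcal/mol of eight in ten; the order of the two holds, with the 4-fluorophenyl member the lower in the gas phase as in the conductor-like model of acetonitrile.

How often such an estimate holds was counted on some computed cases of the class; for further cases it may hold less often.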